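`FC(F)(F)c1ccc(/[CH:6]=[CH:3]\[CH2:5][N:7]=[N+:4]=[N-:2])cc1`

Which of N2-C6 and N7-C5 forms, and which breaks, in `FC(F)(F)c1ccc(/[CH:6]=[CH:3]\[CH2:5][N:7]=[N+:4]=[N-:2])cc1>>FC(F)(F)c1ccc([C@@H:6]([N:2]=[N+:4]=[N-:7])[CH:3]=[CH2:5])cc1`?

As drawn, from left to right, this step is a [3,3]-sigmatropic shift of an allylic azide (Winstein rearrangement).

N2-C6 is the new bond on the product side, and N7-C5 is gone from it. C5 and C6 are the two ends of a three-carbon unit, with C3 between them, and each of these two bonds joins one of those ends to one end of the azide.

What is the molecule on the left? C5 is a methylene carbon that carries the azide through N7 and is bonded to C3. C3 is joined by a double bond to C6, and the two chain substituents lie cis across that double bond. C6 carries one hydrogen and a benzene ring, and the ring bears a trifluoromethyl group para to C6.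

What is the molecule on the right? C6 is a saturated stereocentre with four different groups: a hydrogen, the azide attached through N2, the benzene ring and a vinyl group made up of C3 and C5. C5 is a methylene end, doubly bonded to C3.

What happens to the carbon chain? C3-C6 drops to a single bond. C5-C3 rises to a double bond.

Which nitrogen is which? N4 is the central atom of the azide and has the positive formal charge. In the reactant, N7 is bonded to carbon and the negative formal charge is on N2. In the product, N2 is bonded to carbon and the negative formal charge is on N7.

Reaction energies are differences between the reactant and the product, each at its lowest located minimum; the energies are electronic, in the gas phase; the two levels differ in how the energy is computed, not in the structures: the geometries are those of B3LYP-D3(BJ)/def2-SVP.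

This step's reaction energy is 2.7 kcal/mol at B3LYP-D3(BJ)/def2-SVP and 0.3 kcal/mol at ωB97M-V/def2-TZVP; the shift is -2.4 kcal/mol.

Over 108 counted steps of this class, the shift has its median at -1.6 kcal/mol; -2.5 kcal/mol to -0.5 kcal/mol holds eight of ten; this step, one of those counted, lies inside that span.

For a further step in this class, the reaction energy at ωB97M-V/def2-TZVP is estimated as the one at B3LYP-D3(BJ)/def2-SVP less 1.6 kcal/mol; 1.1 kcal/mol is the margin, as far as that span reaches from the median; the margin is on the shift between the two levels alone, not on how accurate either level is.

On this step: 2.7 kcal/mol less 1.6 kcal/mol gives 1.1 kcal/mol; at ωB97M-V/def2-TZVP the calculation gives 0.3 kcal/mol; the difference, 0.8 kcal/mol, is inside the margin.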